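Notes to self on the butadiene plus formaldehyde ring closure, `[CH2:5]=[CH:2][CH:9]=[CH2:6].[CH2:3]=[O:8]>>[CH2:5]1[CH:2]=[CH:9][CH2:6][O:8][CH2:3]1`. Start with the drawing. The diene `[CH2:5]=[CH:2][CH:9]=[CH2:6]` carries only hydrogens: C5 and C6 are methylene ends, C2 and C9 are the inner carbons. The partner `[CH2:3]=[O:8]` is a methylene carbon C3 doubly bonded to O8, with nothing else attached. In the product `[CH:2]1=[CH:9][CH2:6][O:8][CH2:3][CH2:5]1` the ring has six members, with one oxygen in it. C5-C3 forms and C6-O8 forms. C2-C9 rises to a double bond. C5-C2 drops to a single bond, C9-C6 drops to a single bond, and C3-O8 drops to a single bond.

What would one guess with no computer? The forecaster reasoned from the all-carbon version of this ring closure as its reference for the barrier. It reasoned that oxygen in place of carbon should pull down the accepting orbital of the carbonyl partner, so the barrier should come out a touch below the reference. The forecaster thought that the diene's need to reach its cisoid form would eat into that gain. For the reaction energy the forecaster argued that the carbon-oxygen pi bond given up would be stronger than a carbon-carbon one, and that the new sigma bond to oxygen would not repay it in full. It expected a release of energy clearly below that of the all-carbon case.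

Convention before any value: energies are given in electronic energy at ωB97M-V/def2-TZVP//B3LYP-D3(BJ)/def2-SVP in the gas phase, unless something else is named, and a barrier is counted from the separated molecules. For the saddle point the calculation gives a 22.7 kcal/mol barrier in electronic energy above the separated molecules at ωB97M-V/def2-TZVP//B3LYP-D3(BJ)/def2-SVP in the gas phase. On the height of the climb: the blind forecast of 21.0 kcal/mol for the barrier in electronic energy above the separated molecules at ωB97M-V/def2-TZVP//B3LYP-D3(BJ)/def2-SVP in the gas phase was 1.7 kcal/mol too low, which counts as a hit. The two sides of the step are separated by a -31.5 kcal/mol reaction energy in electronic energy between the separate, relaxed molecules of the two sides at ωB97M-V/def2-TZVP//B3LYP-D3(BJ)/def2-SVP in the gas phase. The blind forecast of -31.0 kcal/mol for the reaction energy in electronic energy between the separate, relaxed molecules of the two sides at ωB97M-V/def2-TZVP//B3LYP-D3(BJ)/def2-SVP in the gas phase was 0.5 kcal/mol too high, which counts as a hit.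

Now the same geometries at other levels: the barrier in electronic energy above the separated molecules in the gas phase, always with the saddle point and the minima on both sides as optimised at B3LYP-D3(BJ)/def2-SVP, comes to 17.5 kcal/mol at B3LYP-D3(BJ)/def2-SVP, 15.3 kcal/mol at PBE0-D3(BJ)/def2-SVP, 16.8 kcal/mol at PBE0-D3(BJ)/def2-TZVP and 22.7 kcal/mol at ωB97M-V/def2-TZVP. Against the geometry's own level, in electronic energy in the gas phase, the change from B3LYP-D3(BJ)/def2-SVP to PBE0-D3(BJ)/def2-SVP//B3LYP-D3(BJ)/def2-SVP lowers the barrier, counted from the separated molecules, by 2.3 kcal/mol. With the other basis, in electronic energy in the gas phase, the change from B3LYP-D3(BJ)/def2-SVP to PBE0-D3(BJ)/def2-TZVP//B3LYP-D3(BJ)/def2-SVP moves the barrier, counted from the separated molecules, by 0.7 kcal/mol, which counts as about the same. Media come at the end of these notes. Going from the gas phase to a conductor-like polarizable continuum model of toluene at B3LYP-D3(BJ)/def2-SVP, in electronic energy, moves the barrier, counted from the separated molecules, by 0.3 kcal/mol, which counts as about the same. Going from the gas phase to a conductor-like polarizable continuum model of acetonitrile at B3LYP-D3(BJ)/def2-SVP, in electronic energy, moves the barrier, counted from the separated molecules, by 0.6 kcal/mol, which counts as about the same.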